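`C[C:8]#[N+:9][S-:6].C[C:7](C)=[CH:1]OC(F)(F)F>>C[C:8]1=[N:9][S:6][C:7](C)(C)[C@@H:1]1OC(F)(F)F`

`C[C:8]#[N+:9][S-:6].C[C:7](C)=[CH:1]C=O>>C[C:8]1=[N:9][S:6][C:7](C)(C)[C@H:1]1C=O`

As drawn, from left to right, either reaction is a 1,3-dipolar cycloaddition of a nitrile sulfide to an alkene.

Same in both, the trifluoromethoxy member and the formyl member: the nitrile sulfide is one and the same molecule, with a methyl group on C8, C8 triple-bonded to N9, the formal plus charge on N9 and the formal minus charge on the terminal S6. Part of the alkene is shared too: C7 holds two methyl groups and is double-bonded to C1, and C1 holds one hydrogen. Bonds, for both members: C8-C1 forms and S6-C7 forms, two new bonds, and no bond breaks as drawn. C1-C7 drops to a single bond. C8-N9, triple on the left, is drawn double in the product. One group is changed, and it sits on C1. In the trifluoromethoxy member it is the trifluoromethoxy group, attached through its oxygen; in the formyl member it is the formyl group, attached through its carbon. Either way the group stands directly on an atom that gains a bond, next to C7. Products: each is a five-membered ring running C8, N9, S6, C7, C1, with a methyl group on C8, two methyl groups on C7, and the changed group and a hydrogen on C1, a stereocentre as drawn.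

The barriers are given in electronic energy, all of them at B3LYP-D3(BJ)/def2-SVP; the two barriers have the same kind of zero: the separated molecules; a gap is called only where it is larger than 1.0 kcal/mol; the geometries come from the gas phase for both media.

In the gas phase one finds a barrier of 7.7 kcal/mol for the trifluoromethoxy member and of 2.8 kcal/mol for the formyl member: the formyl member has the lower barrier, by 4.9 kcal/mol.

The trifluoromethoxy member comes to a barrier of 11.4 kcal/mol in a conductor-like polarizable continuum model of acetonitrile, the formyl member to one of 7.4 kcal/mol, a gap of 4.0 kcal/mol with the formyl member as the lower.

The barriers move by +3.7 kcal/mol for the trifluoromethoxy member and by +4.6 kcal/mol for the formyl member between the gas phase and the conductor-like model of acetonitrile; taken as the formyl member's barrier less the trifluoromethoxy member's, the gap is -4.9 kcal/mol in the gas phase and -4.0 kcal/mol in the conductor-like model of acetonitrile, a move of 0.9 kcal/mol.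

Across 522 counted pairs of 364 reactions in this class, the same change of medium moves a barrier by 2.9 kcal/mol in the median and a pair's gap by 0.6 kcal/mol, sizes without sign; eight of ten gaps move by 1.2 kcal/mol or less; the order that is called in the gas phase, in 284 pairs, stands in the conductor-like model of acetonitrile in 235, is turned round in 1 and is too close to call in 48; this pair is among those counted.

Where a further pair of the class comes in, the gap in the conductor-like model of acetonitrile is estimated as the gap in the gas phase, plus or minus 1.2 kcal/mol in eight cases of ten; a barrier by itself moves by 2.9 kcal/mol in the median, at least twice as far as a gap (0.6 kcal/mol); none of these numbers says how accurate the continuum model is.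

This pair's gap moves by 0.9 kcal/mol, within the allowance of 1.2 kcal/mol; and the order stands: the lower barrier is the formyl member's in the gas phase and in the conductor-like model of acetonitrile.

How often such an estimate holds was counted on some computed cases of the class; for further cases it may hold less often.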